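I start where the forecaster started, with nothing but the drawn structures. The forecaster pictured a closed loop in which a vinyl carbon migrates while a hydroxyl hydrogen is handed across. Let me set that loop down for myself. The reactant is `C=[CH:5][CH:1]([OH:7])[C:4](CN)=[CH2:9]` and the product is `C=[CH:5][C:4](CN)([CH3:9])[CH:1]=[O:7]`. C1 carries the hydroxyl group O7-H7 and the vinyl carbon C5. C4 sits next to C1, bears the aminomethyl group, and is doubly bonded to the methylene end C9. In the product the former H7 stands on C9, which is now a methyl carbon. C5 stands on C4. C1 is an aldehyde carbon. I commit to the list. C9-H7 forms. C4-C5 forms. O7-H7 breaks. C1-C5 breaks. C1-O7 rises to a double bond. C4-C9 drops to a single bond. The reacting atoms close a ring of six atoms at the transition state.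

Now the forecaster's reasoning toward its guesses. The forecaster reasoned that moving a carbon substituent across this framework should be demanding. It reasoned that C5 would have to be partly bonded to two carbons at once, with poor overlap. The forecaster thought the hydrogen transfer from oxygen to carbon would add further distortion. It thought the aminomethyl group would do little beyond steadying some positive character at C4. The forecaster argued that a vinyl group on C5 could ease the migration through allylic delocalization, but was mistaken, since C5 is itself part of the vinyl group and is vinylic, not allylic. From this it expected a high barrier. For the geometry, the forecaster pictured the breaking C1-C5 bond as stretched a good way. It expected the hydrogen to sit roughly midway between oxygen and carbon. The forecaster judged that the downhill energetics might pull the saddle point early, but that the geometric demands of the migration would keep the bond changes about midway. The transition state was guessed to be central.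

Now I go through the computed saddle point, one item at a time. I take the hydrogen. On the oxygen side I find O7-H7 measuring 0.97 Å at the reactant end of the path and O7-H7 measuring 1.63 Å at the transition state. On the carbon side the optimised structure has C9-H7 measuring 1.22 Å, to be set against C9-H7 measuring 1.10 Å at the product end of the path. For this distance, the blind forecast of 1.40 Å for C9-H7 at the transition state was 0.18 Å too long.

Next the migrating carbon. Its old bond shows C1-C5 measuring 1.51 Å at the reactant end of the path and C1-C5 measuring 1.55 Å at the transition state. The forecast of 2.10 Å for C1-C5 was 0.55 Å too long. Its new bond shows C4-C5 measuring 2.39 Å and C4-C5 measuring 1.52 Å at the product end of the path.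

Lengths alone do not tell me how far each bond has come. I need bond orders, and a convention for them: by bond order is meant the Wiberg bond order in the IAO basis, by charge the IAO charge, at B3LYP-D3(BJ)/def2-SVP. For the hydrogen pair, O7-H7 has made 75% of its change in bond order at the transition state, and C9-H7 has made 69% of its change in bond order. For the carbon pair, C1-C5 has made 10% of its change in bond order, and C4-C5 has made 9% of its change in bond order. How does the path run as a whole? The path runs in two stages through a single transition state, with no minimum between them. In sequence, along the path C1-C5 lags behind O7-H7, and along the path C4-C5 lags behind C9-H7. Over all four bonds, the four forming and breaking bonds have made 41% of their change in bond order on average at the transition state. On where that places the saddle point: the blind forecast that the transition state would be central holds: this is a central transition state.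

The energy is left. A convention comes with it: unless something else is named, an energy here is an electronic energy at ωB97M-V/def2-TZVP on geometries from B3LYP-D3(BJ)/def2-SVP in the gas phase, and a barrier is counted from the minimum at the reactant end of the path. Between the two ends I note a reaction energy in electronic energy between the minima at the two ends of the path at ωB97M-V/def2-TZVP//B3LYP-D3(BJ)/def2-SVP in the gas phase that comes to -12.5 kcal/mol. How high is the climb? Two other functionals go down as a check. One gives a 62.6 kcal/mol barrier in electronic energy above the minimum at the reactant end of the path at B3LYP-D3(BJ)/def2-SVP in the gas phase. The other gives a 70.0 kcal/mol barrier in electronic energy above the minimum at the reactant end of the path at M06-2X/def2-TZVP//B3LYP-D3(BJ)/def2-SVP in the gas phase. The value I keep is a 66.9 kcal/mol barrier in electronic energy above the minimum at the reactant end of the path at ωB97M-V/def2-TZVP//B3LYP-D3(BJ)/def2-SVP in the gas phase. Set beside that number, the blind forecast of 46.0 kcal/mol for the barrier in electronic energy above the minimum at the reactant end of the path at ωB97M-V/def2-TZVP//B3LYP-D3(BJ)/def2-SVP in the gas phase was 20.9 kcal/mol too low.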